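`C[C@@:4]1(C#N)[CH2:8][CH:9]=[N:5]1>>C/[C:4](C#N)=[N:5]\[CH:9]=[CH2:8]`

`C[C@@:4]1(c2ccccc2)[CH2:8][CH:9]=[N:5]1>>C/[C:4](c1ccccc1)=[N:5]\[CH:9]=[CH2:8]`

The two reactions drawn here belong to one class: read from left to right, each is a four-electron ring opening of a 1-azetine.

Same in both: a four-membered ring of three carbons and one nitrogen, with one carbon-nitrogen double bond in it. Walking round the ring: C4, C8, C9, N5, back to C4. C8 is a methylene, C9 carries one hydrogen and is double-bonded to N5, and C4 has four bonds to heavy atoms: C8, N5, a methyl group and one further group. The bond that breaks is C8-C4, in both members, and no bond forms. C8-C9 rises to a double bond. N5-C4 rises to a double bond. C9-N5 drops to a single bond. The one change between the reactions is that further group on C4: a cyano group in the cyano member, a phenyl group in the phenyl member. It stands directly on a reacting atom, C4, whose bond to C8 breaks, and it is attached through its own carbon in both. The ring is gone in each product, and no atom leaves: each product is an open chain with a vinyl group on N5 and N5 double-bonded to C4. C4 keeps its methyl group and carries the cyano group in the cyano member's product, the phenyl group in the phenyl member's.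

The numbers compared are electronic energies in the gas phase; the two barriers have the same kind of zero: the reactant at its lowest located minimum; which barrier is the lower is said only for gaps over 1.0 kcal/mol; each structure is the one optimised at B3LYP-D3(BJ)/def2-SVP, whatever the level of its energy.

The cyano member comes to a barrier of 34.7 kcal/mol at B3LYP-D3(BJ)/def2-SVP, the phenyl member to one of 30.4 kcal/mol: the two lie 4.3 kcal/mol apart, and the phenyl member has the lower barrier.

The cyano member's barrier stands at 33.9 kcal/mol and the phenyl member's at 29.0 kcal/mol at B3LYP-D3(BJ)/def2-TZVP: the phenyl member has the lower barrier, by 4.9 kcal/mol.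

The change from B3LYP-D3(BJ)/def2-SVP to B3LYP-D3(BJ)/def2-TZVP moves the cyano member's barrier by -0.8 kcal/mol and the phenyl member's by -1.4 kcal/mol; taken as the phenyl member's barrier less the cyano member's, the gap is -4.3 kcal/mol at B3LYP-D3(BJ)/def2-SVP and -4.9 kcal/mol at B3LYP-D3(BJ)/def2-TZVP, a move of 0.6 kcal/mol.

With 399 pairs of 336 reactions of this class counted, the median size of a barrier's move is 1.3 kcal/mol, that of a gap's move 0.3 kcal/mol; 1.0 kcal/mol or less is the move of eight gaps in ten; where the gap is called at B3LYP-D3(BJ)/def2-SVP, in 266 pairs, the order holds at B3LYP-D3(BJ)/def2-TZVP in 243, turns in none and is too close to call in 23; the count takes in this pair too.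

Should a further pair of this class come up, carry the gap over from B3LYP-D3(BJ)/def2-SVP to B3LYP-D3(BJ)/def2-TZVP unchanged and allow 1.0 kcal/mol, which covers eight cases of ten; a barrier by itself moves by 1.3 kcal/mol in the median, at least twice as far as a gap (0.3 kcal/mol); these numbers are on the change of level alone, not on how true either level is.

This pair's own move of the gap, 0.6 kcal/mol, lies within the 1.0 kcal/mol that covers eight cases of ten; the order of the two holds, with the phenyl member the lower at B3LYP-D3(BJ)/def2-SVP as at B3LYP-D3(BJ)/def2-TZVP.

How often such an estimate holds was counted on some computed cases of the class; for further cases it may hold less often.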